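The carboxyl group of isobutyric acid sits on a carbon with two methyl groups, as the reaction drawn in full shows: `C[CH:3](C)[C:9](=O)[OH:6]>>C[CH2:3]C.O=[C:9]=[O:6]`. C3 carries those two methyl groups and one hydrogen, and its fourth bond runs to the carboxyl carbon C9. C9 holds a carbonyl oxygen, which bears no label, and the hydroxyl oxygen O6. O6 in turn holds the hydrogen H6. The acid has no ring and no formal charge on any atom, and the one molecule on the left gives two molecules on the right. Its class: steps of two public data sets, computed anew, in which bonds between the same elements form, break and change their order in the same pattern.

The arrow spans one step, with no intermediate drawn. The C3-C9 bond breaks, which separates the carboxyl carbon from the carbon bearing the methyl groups. The O6-H6 bond breaks too, and H6 passes to C3, where the C3-H6 bond forms. C9-O6, a single bond in the acid, rises to a double bond. At the saddle point the reacting atoms form a ring of four atoms, made up of C3, C9, O6 and H6. Beyond the reacting atoms, the neighbours are few: the two methyl groups on C3 hold carbon and hydrogen alone, and none of their bonds changes, while the carbonyl oxygen stays on C9 as drawn. The products are propane, `C[CH2:3]C`, in which C3 now bears two hydrogens, and carbon dioxide, `O=[C:9]=[O:6]`, in which C9 bears two double bonds to oxygen and no bond to any other carbon.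

Barriers from the minimum at the reactant end of the path, in electronic energy, in the gas phase, on geometries optimised at B3LYP-D3(BJ)/def2-SVP. Between B3LYP/def2-SVP and B3LYP-D3(BJ)/def2-SVP this step's barrier moves by +0.1 kcal/mol: from 69.7 kcal/mol to 69.8 kcal/mol. The 194 steps of its class computed alike show 0.0 kcal/mol in the median for that change, eight of ten between -0.4 kcal/mol and +0.4 kcal/mol: this step lies inside that span. Between B3LYP/def2-SVP and B3LYP-D3(BJ)/def2-SVP the class's median move is small, 0.0 kcal/mol: on a next step of this class computed alike it is the allowance that counts: 0.4 kcal/mol around the barrier at B3LYP/def2-SVP with the median added, as in eight of ten or more of these steps. This step's own sum, 69.7 kcal/mol, misses its barrier at B3LYP-D3(BJ)/def2-SVP by 0.1 kcal/mol: within the allowance; with nothing added the two barriers lie 0.1 kcal/mol apart; this step is itself among the 194 steps counted.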